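`C[C:1]#[N+:8][CH2-:3].C[C:4]#[C:2]c1ccc(F)cc1`

Methyl groups sit on C1 and on C4, a fluorophenyl group sits on C2, and two hydrogens sit on C3 in the reaction as drawn: `C[C:1]#[N+:8][CH2-:3].C[C:4]#[C:2]c1ccc(F)cc1>>C[C:1]1=[N:8][CH2:3][C:4](C)=[C:2]1c1ccc(F)cc1`.

The step drawn here, read from left to right, is a 1,3-dipolar cycloaddition of a nitrile ylide to an alkyne.

What are the two molecules on the left? The ylide is a chain of three atoms, C1, N8 and C3. A triple bond joins C1 to N8, N8 carries the formal positive charge, and C3, a methylene end, carries the formal negative charge. The alkyne has C2 and C4 as its two triply bonded carbons, and its fluorine stands para to C2 on the phenyl ring.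

What stands on the right? There is one neutral molecule, built on a five-membered ring of four carbons and one nitrogen. The ring atoms stand in the order C1, N8, C3, C4, C2. Neither N8 nor C3 carries a formal charge here.

Which bonds are new, and which are gone? C1-C2 forms and C3-C4 forms, and each joins one end of the ylide to one carbon of the alkyne. No bond is broken outright. C2-C4 is drawn double in the product, and the carbon-nitrogen bond at C1 is drawn double too.

The comparison is of electronic energies in the gas phase; one set of geometries, optimised at B3LYP-D3(BJ)/def2-SVP, serves both levels; a reaction energy is the difference between the separate, relaxed molecules of the two sides.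

The reaction energy of this step is -89.8 kcal/mol at B3LYP-D3(BJ)/def2-SVP, -94.7 kcal/mol at ωB97M-V/def2-TZVP: the reaction energy shifts by -4.9 kcal/mol.

In this class, with 296 steps counted, the shift has its median at -2.9 kcal/mol; -4.5 kcal/mol to -2.2 kcal/mol holds eight of ten; this step is among those counted and lies under that span.

On a further step of the class, take 2.9 kcal/mol off its reaction energy at B3LYP-D3(BJ)/def2-SVP to estimate the one at ωB97M-V/def2-TZVP, allowing 1.6 kcal/mol (how far that span reaches from its median); what the margin covers is the shift's spread among the counted steps, not the error of either level.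

This step by the rule: -89.8 kcal/mol less 2.9 kcal/mol comes to -92.7 kcal/mol, against -94.7 kcal/mol at ωB97M-V/def2-TZVP; the two values lie 2.0 kcal/mol apart, outside the margin.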